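`FC(F)(F)[C:4]#[N+:7][O-:6].c1csc([CH:8]=[O:1])c1`

What does swapping the hydrogen on C4 for a trifluoromethyl group do to this ring closure between a nitrile oxide and an aldehyde?

Let us begin with the drawings, before any energy. The trifluoromethyl member is `FC(F)(F)[C:4]#[N+:7][O-:6].c1csc([CH:8]=[O:1])c1>>FC(F)(F)[C:4]1=[N:7][O:6][C@@H:8](c2cccs2)[O:1]1`, and the hydrogen member is `[CH:4]#[N+:7][O-:6].c1csc([CH:8]=[O:1])c1>>c1csc([C@@H:8]2[O:6][N:7]=[CH:4][O:1]2)c1`. In both, the aldehyde `[O:1]=[CH:8]c1cccs1` brings C8 and O1, with a thiophene ring on C8, and the nitrile oxide brings the chain C4, N7 and O6. Two bonds form, C4-O1 and O6-C8, and the product ring has five atoms: C4, N7, O6, C8 and O1. The carbonyl bond O1-C8 drops to a single bond, and C4-N7 drops from a triple to a double bond. Now look at what differs. The group that varies stands directly on C4, an atom that gains a bond, and the hydrogen member carries a plain hydrogen in that place.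

That leaves some open questions. How high is each barrier? What happens at C4-O1, the bond made at the carbon carrying the group? What happens at O6-C8, on the other side of the ring? How evenly do the bonds change, and where does the step end?

On the energies, one convention: energies are given in electronic energy at ωB97M-V/def2-TZVP//B3LYP-D3(BJ)/def2-SVP in the gas phase and a barrier is counted from the separated molecules, unless something else is named. With that in hand, from the hydrogen member to the trifluoromethyl member the barrier in electronic energy above the separated molecules at ωB97M-V/def2-TZVP//B3LYP-D3(BJ)/def2-SVP in the gas phase goes down by 2.0 kcal/mol, from 17.4 kcal/mol to 15.4 kcal/mol.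

Next come the transition states, one member at a time. The group stands on C4. The bond to ask about now is C4-O1, and beside it O6-C8. The hydrogen member has lengths of 1.88 Å for C4-O1 and 2.26 Å for O6-C8 at the transition state of the hydrogen member. The trifluoromethyl member has lengths of 1.85 Å for C4-O1 and 2.40 Å for O6-C8 at the transition state of the trifluoromethyl member.

To speak of how far each bond has come, one definition is needed: by bond order is meant the Wiberg bond order in the IAO basis, at B3LYP-D3(BJ)/def2-SVP. Setting the members side by side, the two members are about the same in the C4-O1 distance and the mean share of their change in bond order that the two forming bonds have made, all at the transition state.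

Turn then to the other new bond, the one between O6 and C8. O6-C8 at the transition state of the hydrogen member, 2.26 Å, is shorter than that bond at the transition state of the trifluoromethyl member, 2.40 Å. How evenly do the two new bonds grow? The synchronicity at the transition state of the trifluoromethyl member, 0.75, is smaller than that at the transition state of the hydrogen member, 0.84. Where on the path do these structures lie? The transition state is early in both members.

And where does the step end? The reaction energy in electronic energy between the separate, relaxed molecules of the two sides at ωB97M-V/def2-TZVP//B3LYP-D3(BJ)/def2-SVP in the gas phase for the hydrogen member, -34.2 kcal/mol, is higher than that for the trifluoromethyl member, -37.4 kcal/mol.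

For the two barriers once more, from the method of the geometries, the barrier in electronic energy above the separated molecules at B3LYP-D3(BJ)/def2-SVP in the gas phase for the hydrogen member, 14.5 kcal/mol, is higher than that for the trifluoromethyl member, 11.4 kcal/mol.

Does the barrier go with the O6-C8 distance in this pair?

In this pair the lower barrier in electronic energy above the separated molecules at ωB97M-V/def2-TZVP//B3LYP-D3(BJ)/def2-SVP in the gas phase goes with the longer O6-C8 distance at the transition state.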